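Which bonds have to be made and broken in `c1coc(C[C:9](Cc2ncco2)=[O+:4][O-:1])n1.C[OH:6]>>C[O:6][C:9](Cc1ncco1)(Cc1ncco1)[O:4][OH:1]`, and what stands at the atoms that carry them?

The step drawn here, read from left to right, is an addition of the O-H bond of a single water or alcohol molecule across a carbonyl oxide, computed in the gas phase.

Three bonds have to be made or broken: C9-O6 forms, O1-H6 forms and O6-H6 breaks. C9-O4 drops to a single bond in the same step. Take the reactant side one molecule at a time. The carbonyl oxide `[O-:1][O+:4]=[C:9](Cc1ncco1)Cc1ncco1` has its reacting atoms in a chain of three, C9, O4 and O1. C9 is doubly bonded to O4, O4 bears a formal positive charge, and O1 at the end of the chain bears a formal negative charge. C9 also carries two identical substituents. Each is a methylene group attached to an oxazole, a five-membered ring with one ring oxygen and one ring nitrogen, and the attachment is at the ring carbon between those two atoms. The alcohol `C[OH:6]` is methanol, in which O6 holds a methyl group and H6. The product side has one molecule, `C[O:6][C:9](Cc1ncco1)(Cc1ncco1)[O:4][OH:1]`. There, C9 has four single bonds, and it bears a methoxy group, whose oxygen is O6, and a hydroperoxide group, whose oxygens are O4 and O1. The two atoms of the methanol hydroxyl group stand at opposite ends of the chain: O6 on C9 and the former H6 on O1. The product is drawn with no formal charges.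

Everything here is at B3LYP-D3(BJ)/def2-SVP in the gas phase, the geometries and harmonic frequencies too; both reaction energies are taken between the separate, relaxed molecules of the two sides, the reactant side's energy being taken off the product side's; throughout this class two molecules become one; free energies are for ideal gases at 298.15 K, each species at 1 atm. The electronic reaction energy of this step, -51.3 kcal/mol, becomes -34.4 kcal/mol in free energy: the correction amounts to +16.9 kcal/mol. +13.9 kcal/mol is the entropy term by itself: two freely moving molecules have become one, which trades translation and rotation for vibration; the remaining +3.0 kcal/mol of the correction comes from zero-point energy and thermal enthalpy. Taking every class together, over 22,021 computed steps in which two molecules become one, none larger than 28 non-hydrogen atoms, around a median of +18.1 kcal/mol, four in five of the corrections lie from +16.1 kcal/mol to +19.7 kcal/mol; for a similar step of a class not counted here: add 18.1 kcal/mol to its electronic reaction energy; margin 2.0 kcal/mol. The margin is too narrow for some kinds of joining, though, whose correction is only about 15 kcal/mol. Among 95 counted steps of this class the median correction is +15.4 kcal/mol; +13.6 kcal/mol to +16.6 kcal/mol holds four in five; this step's own correction lies over that range. The class's rule gives a further step's reaction energy in free energy as its electronic reaction energy plus 15.4 kcal/mol, give or take 1.8 kcal/mol, as far as that range reaches from the median; the margins told here describe the correction's spread, not the reaction energy's accuracy. For this step the count of molecules alone leads to -33.2 kcal/mol, the calculation to -34.4 kcal/mol: a gap of 1.2 kcal/mol, inside the count's margin of 2.0 kcal/mol. By the class's rule the estimate is -51.3 kcal/mol plus 15.4 kcal/mol, or -35.9 kcal/mol: a gap of 1.5 kcal/mol to the computed -34.4 kcal/mol, inside that rule's margin of 1.8 kcal/mol; the nearer estimate is the coarser one; since the class's margin is the longer side of the class's range, a step beyond the end nearer the median can still lie inside that margin.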